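The reactant `O=CC[C@H]1[CH2:9][NH:8]1` holds a three-membered ring made of one nitrogen and two carbons. One ring carbon carries a side chain that ends in an aldehyde group; the other ring carbon, C9, is a methylene unit next to the nitrogen N8. With its labels the reactant is `O=CC[C@@H]1[NH:8][CH2:9]1`.

What has changed in the product `O=CC[C@@H]1[NH2+:8][CH-:9]1`? The hydrogen H9 has left C9 and now sits on N8. The drawing puts a formal positive charge on N8 and a formal negative charge on C9, while the small ring and the side chain stay as they were. The whole event is `O=CC[C@@H]1[NH:8][CH2:9]1>>O=CC[C@@H]1[NH2+:8][CH-:9]1`.

Which bonds does that take? The bond C9-H9 breaks, and the bond N8-H9 forms. N8 and C9 are direct neighbours, so the hydrogen moves between two bonded atoms, and the reacting atoms N8, C9 and H9 form a ring of three atoms at the transition state.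

How high is the barrier of such a shift, asked before the case itself is treated? One way to a number is a group of related reactions, and that group has to be stated exactly.

The class is defined by the bonds that form and break (N8-H9 forms, and C9-H9 breaks), by one reactant molecule and by the data set of Grambow, Pattanaik and Green, computed anew at B3LYP-D3(BJ)/def2-SVP; nothing else is shared by rule. The numbers of the class are counted over 52 of the reactions of this class from the data set of Grambow, Pattanaik and Green that we have computed anew, drawn by lot, each with a path of our own that joins its two ends.

What kind of energy is meant in what comes next? The convention is this: unless something else is named, an energy here is an electronic energy at ωB97M-V/def2-TZVP on geometries from B3LYP-D3(BJ)/def2-SVP in the gas phase, and a barrier is counted from the minimum at the reactant end of the path.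

How closely does such a group tell the barrier of one of its own? A test within the group yields a mean absolute error of 6.9 kcal/mol for the card's own estimate of the barrier in electronic energy (the median of the other members), each member left out in turn.

Where does the group lie? Its anchor is a median barrier of the class of 69.9 kcal/mol in electronic energy above the minimum at the reactant end of the path. Toward its bottom edge stands a 10th-percentile barrier of the class of 63.2 kcal/mol. For the energy change from end to end the count gives a median reaction energy of the class of 50.1 kcal/mol in electronic energy.

What does that say for the hydrogen shift drawn above? Here the class card's estimate of 70.0 kcal/mol for the barrier in electronic energy above the minimum at the reactant end of the path at ωB97M-V/def2-TZVP//B3LYP-D3(BJ)/def2-SVP in the gas phase, made without this reaction, came out 3.8 kcal/mol too high.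

What did the treatment of the case itself yield? The path from `O=CC[C@H]1CN1` passes over a 66.2 kcal/mol barrier in electronic energy above the minimum at the reactant end of the path at ωB97M-V/def2-TZVP//B3LYP-D3(BJ)/def2-SVP in the gas phase. The charged product `O=CC[C@H]1[CH-][NH2+]1` is reached with a reaction energy of 52.0 kcal/mol in electronic energy between the minima at the two ends of the path at ωB97M-V/def2-TZVP//B3LYP-D3(BJ)/def2-SVP in the gas phase. On the place of the saddle point along the path, this is a central transition state.

How long are the two changing bonds at the top of the path? The group has a median N8-H9 length of 1.18 Å at the transition states of the class and a median C9-H9 length of 1.39 Å. Its short edge for the bond to nitrogen is a 10th-percentile N8-H9 length of 1.15 Å.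

Can the lengths be told in the same way as the barrier? For the bond to nitrogen, the class card's estimate of 1.18 Å for N8-H9 at the transition state, made without this reaction, came out 0.01 Å too long. For the bond to carbon, the class card's estimate of 1.39 Å for C9-H9 at the transition state, made without this reaction, came out 0.01 Å too short. The optimised saddle point of this reaction has lengths of 1.17 Å for N8-H9 and 1.40 Å for C9-H9 at the transition state.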